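`C/[N:7]=[CH:1]/[CH:5]=[CH:2]\[O:6][C:3](=O)c1ccc(Br)cc1>>C[N:7](/[CH:1]=[CH:5]\[CH:2]=[O:6])[C:3](=O)c1ccc(Br)cc1`

`C[Si](C)(C)C[C:3](=O)[O:6]/[CH:2]=[CH:5]\[CH:1]=[N:7]\C>>C[Si](C)(C)C[C:3](=O)[N:7](C)/[CH:1]=[CH:5]\[CH:2]=[O:6]`

One class holds both reactions shown: taken from left to right as drawn, either one is a 1,5-shift of an acyl group from oxygen to nitrogen.

The 4-bromophenyl member and the (trimethylsilyl)methyl member share one skeleton: the chain N7, C1, C5, C2, O6, with a methyl group on N7, plus the acyl carbon C3 with its carbonyl oxygen. One molecule stands on each side of each arrow. Left-hand side: an ester at O6, with C3 bonded to O6, and an imine at the other end of the chain. Right-hand side: an amide, with C3 bonded to N7, and an aldehyde at the O6 end of the chain.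

Bonds, the same for both members: N7-C3 forms and O6-C3 breaks. Along the chain, N7-C1 drops to a single bond, C1-C5 rises to a double bond, C5-C2 drops to a single bond, and C2-O6 rises to a double bond.

The one group that is changed is the substituent on C3. In the 4-bromophenyl member, a ring carbon of a benzene ring is bonded to C3, and the bromine stands on the ring carbon opposite. In the (trimethylsilyl)methyl member, a methylene is bonded to C3, and that methylene carries a silicon with three methyl groups. Either group therefore stands directly on an atom whose bonds change, next to O6 on the left-hand side and next to N7 on the right-hand side. The bromine and the silicon are further off.

Either member's reaction energy is a difference between the reactant and the product, each at its lowest located minimum: right-hand side less left-hand side; what is compared throughout is the electronic reaction energy at B3LYP-D3(BJ)/def2-SVP; lower means further towards the negative; at 1.0 kcal/mol or less apart, two reaction energies are too close to call; the four numbers rest on the structures optimised in the gas phase. The 4-bromophenyl member's reaction energy in the gas phase amounts to -4.6 kcal/mol, the (trimethylsilyl)methyl member's to -6.1 kcal/mol: the (trimethylsilyl)methyl member is lower in reaction energy by 1.5 kcal/mol. For the reaction energy in a conductor-like polarizable continuum model of acetonitrile the calculation returns -7.5 kcal/mol for the 4-bromophenyl member and -9.7 kcal/mol for the (trimethylsilyl)methyl member; the (trimethylsilyl)methyl member's reaction energy is the lower of the two, by 2.2 kcal/mol. The difference, the (trimethylsilyl)methyl member's reaction energy less the 4-bromophenyl member's, is itself a reaction energy: that of a formal exchange, the (trimethylsilyl)methyl member's reaction run forwards and the 4-bromophenyl member's run backwards. The shifts from the gas phase to the conductor-like model of acetonitrile are -2.9 kcal/mol (the 4-bromophenyl member) and -3.6 kcal/mol (the (trimethylsilyl)methyl member): the difference goes from -1.5 kcal/mol to -2.2 kcal/mol, a change of 0.7 kcal/mol. In this class, where 168 pairs of 147 reactions are counted, the median sizes are 2.0 kcal/mol for the shift of a reaction energy and 1.1 kcal/mol for the change of a difference; in eight pairs out of ten the change stays at 2.2 kcal/mol or less; a lower member is named in the gas phase in 107 pairs; in the conductor-like model of acetonitrile that member stays lower in 82, gives way in 2, and the call is too close in 23; this pair was itself counted. Given a further pair from this class, the difference in the gas phase serves as the estimate in the conductor-like model of acetonitrile, to within 2.2 kcal/mol eight times out of ten; in 82 of the 107 ranked pairs the lower member stays the same; for a single reaction energy the median shift is 2.0 kcal/mol, above the difference's 1.1 kcal/mol yet under two times that; the accuracy of the continuum model is not what these counts test. The rule, applied to this pair, misses by 0.7 kcal/mol, within the 2.2 kcal/mol allowed; and the (trimethylsilyl)methyl member keeps the lower reaction energy from the gas phase to the conductor-like model of acetonitrile.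

How often such an estimate holds was counted on some computed cases of the class; for further cases it may hold less often.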